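`c1ccc([N+:8](=[CH2:2])[O-:4])cc1.Fc1cccc([C:6]#[CH:7])c1>>Fc1cccc([C:6]2=[CH:7][O:4][N:8](c3ccccc3)[CH2:2]2)c1`

`COC(=O)C[N+:8](=[CH2:2])[O-:4].Fc1cccc([C:6]#[CH:7])c1>>COC(=O)C[N:8]1[CH2:2][C:6](c2cccc(F)c2)=[CH:7][O:4]1`

As drawn, from left to right, either reaction is a 1,3-dipolar cycloaddition of a nitrone to an alkyne.

Same in the phenyl member and the (methoxycarbonyl)methyl member: the alkyne partner `[CH:7]#[C:6]c1cccc(F)c1` and the reacting core of the nitrone. The alkyne is terminal. C7 carries a hydrogen, and C6 carries a phenyl ring with fluorine meta to the triple bond. In the nitrone, the methylene end C2 is double-bonded to N8, which has the formal positive charge, and N8 is singly bonded to O4, which has the formal negative charge. C2, N8 and O4 are the three atoms of the nitrone that join the two alkyne carbons, C6 and C7.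

Two bonds form in each reaction: C2-C6 and O4-C7. No bond breaks as drawn. C2-N8 drops to a single bond, and C6-C7 drops to a double bond.

The one change is the group on N8. In the phenyl member, a ring carbon of the phenyl group is bonded straight to N8. In the (methoxycarbonyl)methyl member, N8 carries a methylene carbon, and that carbon bears a methyl ester. N8 is one of the reacting atoms, but neither new bond ends on it: they end on its neighbours, C2 and O4.

Each product is a neutral five-membered ring running O4, N8, C2, C6, C7 and back to O4. The fluorinated ring stays on C6, the hydrogen on C7, and the varied group on N8.

Either member's barrier starts from the separated molecules; at 1.0 kcal/mol or less a gap counts as too close to call; the numbers compared are electronic energies in the gas phase; both levels use one set of geometries, optimised at B3LYP-D3(BJ)/def2-SVP.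

The phenyl member comes to a barrier of 12.8 kcal/mol at B3LYP/def2-SVP, the (methoxycarbonyl)methyl member to one of 14.2 kcal/mol: the phenyl member has the lower barrier, by 1.4 kcal/mol.

At B3LYP-D3(BJ)/def2-SVP the calculation gives 5.7 kcal/mol for the phenyl member and 4.7 kcal/mol for the (methoxycarbonyl)methyl member; at 1.0 kcal/mol apart the two are too close to call.

Going from B3LYP/def2-SVP to B3LYP-D3(BJ)/def2-SVP, the barrier of the phenyl member moves by -7.1 kcal/mol, that of the (methoxycarbonyl)methyl member by -9.5 kcal/mol; with its sign, as the (methoxycarbonyl)methyl member's barrier less the phenyl member's, the gap reads +1.4 kcal/mol and then -1.0 kcal/mol: a move of 2.4 kcal/mol.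

Among 438 counted pairs that 420 reactions of the class form, a gap moves by 0.6 kcal/mol in the median where a barrier moves by 7.5 kcal/mol (sizes alone), and by 1.2 kcal/mol or less in eight pairs of ten; of the 279 pairs with a called gap at B3LYP/def2-SVP the order is the same at B3LYP-D3(BJ)/def2-SVP for 239, the other way round for 2 and too close to call for 38; this pair is among those counted.

Turning to a further pair of the class, the gap at B3LYP-D3(BJ)/def2-SVP is usually found within 1.2 kcal/mol of the gap at B3LYP/def2-SVP; a barrier by itself moves by 7.5 kcal/mol in the median, at least twice as far as a gap (0.6 kcal/mol); how true either level is lies outside these numbers.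

This pair's own move of the gap, 2.4 kcal/mol, lies beyond the 1.2 kcal/mol that covers eight cases of ten; the order of the two is called at B3LYP/def2-SVP and too close to call at B3LYP-D3(BJ)/def2-SVP.

How often such an estimate holds was counted on some computed cases of the class; for further cases it may hold less often.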